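`C[CH:8]=[C:5]=O.Fc1cc(F)cc([CH:3]=[O:9])c1`

Reading the drawings: C3 is the aldehyde carbon and carries the aryl ring, O9 is the aldehyde oxygen, C5 is the central ketene carbon, and C8 carries the methyl group. The ketene `C[CH:8]=[C:5]=O` is common to both reactions. The aldehyde partner is `[O:9]=[CH:3]c1cc(F)cc(F)c1` in the 3,5-difluorophenyl member, with a fluorine at both positions meta to C3, and `COc1ccccc1[CH:3]=[O:9]` in the 2-methoxyphenyl member, with one methoxy group ortho to C3. The change therefore sits right on an atom that takes up a new bond. C8-C3 forms and C5-O9 forms, while C8-C5 and C3-O9 each drop to a single bond. The product has a four-membered ring.

The forecaster reasoned that O9 would attack C5 as a nucleophile. It expected C3 to take on positive character in the transition state, with negative charge gathering on the ketene part. The methoxy group should help twice: it would feed density toward C3 and make O9 a better nucleophile. The forecaster thought the two fluorines would pull density through the ring and make O9 a poorer nucleophile. The forecaster expected the 2-methoxyphenyl member to have the lower barrier, and it thought the ortho position of the methoxy group would trim the gap.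

Unless something else is named, an energy here is an electronic energy at ωB97M-V/def2-TZVP on geometries from B3LYP-D3(BJ)/def2-SVP in the gas phase, and a barrier is counted from the separated molecules. The blind forecast that the 2-methoxyphenyl member would have the lower barrier holds: the barrier in electronic energy above the separated molecules at ωB97M-V/def2-TZVP//B3LYP-D3(BJ)/def2-SVP in the gas phase for the 2-methoxyphenyl member, 23.0 kcal/mol, is lower than that for the 3,5-difluorophenyl member, 24.3 kcal/mol. On the size of the difference, the blind forecast of 2.5 kcal/mol for the gap by which the 2-methoxyphenyl member would lie below the other, both barriers taken in electronic energy above the separated molecules at ωB97M-V/def2-TZVP//B3LYP-D3(BJ)/def2-SVP in the gas phase, came out 1.2 kcal/mol too large, which counts as a hit.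

With the ring on C3 swapped, the barrier in electronic energy above the separated molecules at ωB97M-V/def2-TZVP//B3LYP-D3(BJ)/def2-SVP in the gas phase of the 2-methoxyphenyl member lies 1.3 kcal/mol below that of the 3,5-difluorophenyl member.

Now the two transition states, bond by bond. The bond orders are of Wiberg's kind, in the IAO basis and the charges are IAO charges, at B3LYP-D3(BJ)/def2-SVP. Starting at the carbon that carries the ring, with C8-C3 and the charges on the reacting atoms, the two members are about the same in the share of its change in bond order that C8-C3 has made, the charge on C8, the charge on C5, the charge on C3 and the charge on O9, all at the transition state. Then to C5-O9, the other forming bond: the share of its change in bond order that C5-O9 has made at the transition state of the 2-methoxyphenyl member, 53%, is larger than that at the transition state of the 3,5-difluorophenyl member, 47%.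

Inside each member, the two forming bonds can be set against each other. C5-O9 is further along than C8-C3 at the transition state of the 3,5-difluorophenyl member, and at the transition state of the 2-methoxyphenyl member, C5-O9 is further along than C8-C3. Along the path, the transition state is early in both members.

At the end of the step, the reaction energy in electronic energy between the separate, relaxed molecules of the two sides at ωB97M-V/def2-TZVP//B3LYP-D3(BJ)/def2-SVP in the gas phase for the 3,5-difluorophenyl member, -32.5 kcal/mol, is higher than that for the 2-methoxyphenyl member, -34.0 kcal/mol.

The pair also has a second set of barriers: the barrier in electronic energy above the separated molecules at B3LYP-D3(BJ)/def2-SVP in the gas phase for the 3,5-difluorophenyl member, 18.8 kcal/mol, is higher than that for the 2-methoxyphenyl member, 16.9 kcal/mol.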